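`[CH2:6]=[O+:4][O-:2].COC(=O)[C:3](NC(C)=O)=[CH2:8]>>COC(=O)[C:3]1(NC(C)=O)[CH2:6][O:4][O:2][CH2:8]1`

`[CH2:6]=[O+:4][O-:2].COC(=O)[C:3](SC)=[CH2:8]>>COC(=O)[C:3]1(SC)[CH2:6][O:4][O:2][CH2:8]1`

Taken from left to right as drawn, the one reaction is a 1,3-dipolar cycloaddition of a carbonyl oxide to an alkene and so is the other.

The single change between the two reactions is the group on C3: the acetamido member carries an acetamido group there, bonded through its nitrogen, and the methylthio member carries a methylthio group, bonded through its sulfur. The left-hand side of each reaction holds two separate molecules. One is the carbonyl oxide, in which the methylene carbon C6 is double-bonded to the positively charged O4, and O4 is bonded to the negatively charged O2. The other is the alkene, in which C3 is double-bonded to the methylene carbon C8 and bears the methoxycarbonyl group as well as the changed group. The right-hand side of each reaction holds one molecule with a five-membered ring. Its ring runs through C3, C6, O4, O2 and C8. Two bonds are new on this side, C6-C3 and O2-C8. C6-O4 drops to a single bond, C3-C8 drops to a single bond, and the formal charges on O4 and O2 are gone. The changed group sits directly on C3, an atom whose bonds change, on both sides of each reaction.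

Reactants and products keep their gas-phase structures, and the solvent model is applied to these in a single-point calculation; neither the kind of energy nor the level changes: each number is an electronic reaction energy at B3LYP-D3(BJ)/def2-SVP; lower means further towards the negative; at 1.0 kcal/mol or less apart, two reaction energies are too close to call; both reaction energies are defined alike: the difference between the separate, relaxed molecules of the two sides, with the left-hand side subtracted.

In the gas phase the acetamido member shows a reaction energy of -57.5 kcal/mol, the methylthio member one of -63.5 kcal/mol: the methylthio member is lower in reaction energy by 6.0 kcal/mol.

The acetamido member's reaction energy in a conductor-like polarizable continuum model of toluene amounts to -56.6 kcal/mol, the methylthio member's to -60.7 kcal/mol: the methylthio member is lower in reaction energy by 4.1 kcal/mol.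

On paper, the methylthio member's reaction forwards and the acetamido member's backwards add up to an exchange, whose energy is the methylthio member's reaction energy less the acetamido member's.

As the medium changes, the acetamido member's reaction energy shifts by +0.9 kcal/mol, the methylthio member's by +2.8 kcal/mol; that takes the difference from -6.0 kcal/mol to -4.1 kcal/mol: a change of 1.9 kcal/mol.

From 175 reactions of this class 196 pairs were formed and counted: by size, reaction energies shift by 2.3 kcal/mol in the median and differences change by 0.3 kcal/mol; eight in ten differences change by no more than 0.6 kcal/mol; for the 136 pairs that can be ranked in the gas phase, the ranking in the conductor-like model of toluene is the same in 130, reversed in none and too close to call in 6; this pair is part of that count.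

If a further pair from the class is to be judged, take the difference in the conductor-like model of toluene to be its value in the gas phase: within 0.6 kcal/mol of that value eight times out of ten; of the 136 ranked pairs the ranking survives in 130; one reaction energy alone shifts by 2.3 kcal/mol in the median, at least double the 0.3 kcal/mol of a difference; agreement between the two settings is counted; the accuracy of the continuum model is a separate matter.

Carried over unchanged, this pair's difference would be off by 1.9 kcal/mol, outside the 0.6 kcal/mol allowed; the methylthio member stays the lower member, in the gas phase and in the conductor-like model of toluene.

How often such an estimate holds was counted on some computed cases of the class; for further cases it may hold less often.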